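`N[C:2]([C:9](O)=[N+:5]=[CH-:6])=[CH2:3]`

Five atoms make up the ring in which everything happens here: C3, C2, C9, N5 and C6. In the reactant `N[C:2]([C:9](O)=[N+:5]=[CH-:6])=[CH2:3]` they stand in an open chain. C3 is a terminal methylene carbon, doubly bonded to C2, which also carries the amino group. C2 is singly bonded to C9, the carbon with the hydroxyl group. C9 is drawn with a double bond to N5, which bears a formal positive charge, and N5 is drawn with a double bond to C6, a carbon with one hydrogen and a formal negative charge. In the product `N[C:2]1=[C:9](O)[N:5]=[CH:6][CH2:3]1` the two chain ends are joined, and both formal charges are gone.

What has to change for that? C3-C6 forms, and that is the only new bond between atoms. Within the chain, C3-C2 drops to a single bond, C9-C2 rises to a double bond, and C9-N5 drops to a single bond. Four bonds, then, and one ring of five atoms.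

A sceptic wants several things settled. How wide is the gap between C3 and C6 where the bond changes begin, and what has the molecule paid in energy there? How high is the top of the path, and where along the bond changes does it lie? Is there any resting place on the way? And what does the new bond look like near the end?

Two conventions are needed. On energies, energies are given in electronic energy at B3LYP-D3(BJ)/def2-SVP in the gas phase, unless something else is named, and a barrier is counted from the minimum at the reactant end of the path. On bonding, the bond orders are of Wiberg's kind, in the IAO basis and the charges are IAO charges.

Look at the two chain ends at the start of the stretch. The calculation finds that at 2% of the stretch of the path in which the bonds change the electronic energy at B3LYP-D3(BJ)/def2-SVP in the gas phase is 6.0 kcal/mol above the minimum at the reactant end of the path, with C3-C6 at 2.86 Å (bond order 0.11).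

The next thing to know is the position of the top. By the calculation, the transition state comes at 30% of the stretch of the path in which the bonds change, and judged by how far the bond changes have come, the transition state is early. As for a resting place, the path has a single stage.

How high is that top? The calculation gives an 8.4 kcal/mol barrier in electronic energy above the minimum at the reactant end of the path at B3LYP-D3(BJ)/def2-SVP in the gas phase. One model alone is thin ground for a height, and a second one on the same geometry gives a 7.4 kcal/mol barrier in electronic energy above the minimum at the reactant end of the path at ωB97M-V/def2-TZVP//B3LYP-D3(BJ)/def2-SVP in the gas phase.

How far along must one go to find the new bond midway? According to the calculation, C3-C6 reaches half of its change at 53% of the stretch of the path in which the bonds change.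

What remains is the product end, where the thing to look at is again the distance between the former chain ends and the energy that goes with it. There the calculation finds that at 96% of the stretch of the path in which the bonds change the electronic energy at B3LYP-D3(BJ)/def2-SVP in the gas phase is -33.0 kcal/mol above the minimum at the reactant end of the path, with C3-C6 at 1.67 Å (bond order 0.95).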